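Which bonds have to be made and which have to change in `COc1ccc([CH:4]=[N+:3]=[N-:6])cc1.C[C:9]#[CH:2]>>COc1ccc([C@H:4]2[N:3]=[N:6][CH:2]=[C:9]2C)cc1`? Two bonds have to be made: C4-C9 and N6-C2. No bond breaks, and no hydrogen moves. C4-N3 drops to a single bond, and C9-C2 drops to a double bond. N3-N6 is drawn as a double bond on both sides.

Now take the partners one at a time. What is `COc1ccc([CH:4]=[N+:3]=[N-:6])cc1`? It is a diazo compound. C4 carries one hydrogen and a phenyl ring with a methoxy group para to C4, and a double bond joins C4 to N3. A second double bond joins N3 to the terminal nitrogen, N6. N3 bears a formal plus charge and N6 a formal minus charge.

What is `[CH:2]#[C:9]C`? It is propyne. C2 is the terminal alkyne carbon with its hydrogen, and C9 is the inner alkyne carbon with the methyl group.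

Which end meets which? Look at the drawn product, `COc1ccc([C@H:4]2[N:3]=[N:6][CH:2]=[C:9]2C)cc1`. C4 is bonded to C9, the carbon with the methyl group, and N6 is bonded to C2, the carbon with the hydrogen. The chain of three atoms and the two alkyne carbons thus close a five-membered ring, running C4, N3, N6, C2, C9. The formal charges drawn on N3 and N6 are gone. C4 is now a ring carbon with four different neighbours: its hydrogen, the phenyl ring, N3 and C9.

All of this happens in one step, and at its saddle point the reacting atoms form a ring of five atoms. How high is that pass?

Energies are electronic, at B3LYP-D3(BJ)/def2-SVP; the barrier is counted from the complex of the two partners; each number in a solvent rests on single points at the gas-phase geometries and is set against the gas phase; 0.5 kcal/mol or less counts as about the same.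

For this step the calculation finds a barrier of 19.7 kcal/mol in the gas phase.

In acetonitrile the conductor-like model raises the barrier by 0.4 kcal/mol and SMD raises it by 0.3 kcal/mol: both count as about the same as in the gas phase.

In toluene the conductor-like model raises the barrier by 0.3 kcal/mol and SMD raises it by 0.2 kcal/mol: both count as about the same as in the gas phase.

In the conductor-like model the barrier comes out about the same in acetonitrile and in toluene: 0.1 kcal/mol apart.

The charges are IAO charges.

The labelled atoms are C4, N3 and N6 of the diazo unit and C2 and C9 of the alkyne, and at them C4-C9 and N6-C2 form, C4-N3 drops to a single bond and C9-C2 drops to a double bond.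

The labelled atoms bear 0.20 e less charge, whatever its sign, at the transition state than at the reactant end of the path.

Of every 100 steps computed alike whose labelled atoms bear over 0.10 e less charge, signs aside, at the transition state, acetonitrile in the conductor-like model lowers the barrier in 31, leaves it about the same in 36 and raises it in 33: this step is one of the 36 with about the same barrier; in SMD acetonitrile leaves this step's barrier about the same.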